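`N#C[C:5]([CH:3]=[CH2:2])=[CH2:1].C/[CH:4]=[CH:8]/C#N`

Start with the bonds, class. C2-C4 forms and C1-C8 forms; those are the two new bonds. Around them, C2-C3 drops to a single bond, C5-C1 drops to a single bond, C4-C8 drops to a single bond, and C3-C5 rises to a double bond. Who brings what? The diene `N#C[C:5]([CH:3]=[CH2:2])=[CH2:1]` carries a cyano group on C5 and offers its methylene ends C1 and C2. The alkene `C/[CH:4]=[CH:8]/C#N` has a methyl group on C4 and a cyano group on C8. Join them and you get `C[C@@H:4]1[CH2:2][CH:3]=[C:5](C#N)[CH2:1][C@H:8]1C#N`, a six-membered carbocycle with one double bond left in it.

What does the saddle point look like? The reacting atoms form a ring of six atoms there, and the approach is exo. This saddle point and the minima on both sides of it were optimised at B3LYP-D3(BJ)/def2-SVP in the gas phase; every other level you are about to meet is a single point on those structures.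

Now you need a convention for the energies: what follows is electronic energy at B3LYP-D3(BJ)/def2-SVP in the gas phase wherever nothing else is named, with each barrier counted from the separated molecules.

Here are the open questions. How high is the barrier, and what happens to that number when you keep the structures and exchange the level? Take the shifts one level at a time.

Begin with the level whose name differs by the correction term alone: set against B3LYP-D3(BJ)/def2-SVP, B3LYP/def2-SVP//B3LYP-D3(BJ)/def2-SVP raises the barrier, counted from the separated molecules, by 10.1 kcal/mol, both in electronic energy in the gas phase.

Which level comes next? One with another functional name and an unchanged basis set: set against B3LYP-D3(BJ)/def2-SVP, PBE0-D3(BJ)/def2-SVP//B3LYP-D3(BJ)/def2-SVP lowers the barrier, counted from the separated molecules, by 1.9 kcal/mol, both in electronic energy in the gas phase.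

A third functional name, again with that basis set: set against B3LYP-D3(BJ)/def2-SVP, ωB97X-D/def2-SVP//B3LYP-D3(BJ)/def2-SVP raises the barrier, counted from the separated molecules, by 4.0 kcal/mol, both in electronic energy in the gas phase.

And when that third name is paired with the other basis set? Then set against B3LYP-D3(BJ)/def2-SVP, ωB97X-D/def2-TZVP//B3LYP-D3(BJ)/def2-SVP raises the barrier, counted from the separated molecules, by 6.7 kcal/mol, both in electronic energy in the gas phase.

You have the shifts; now you want the barriers themselves, in that order of levels. Write them in one line in your notes: keeping the structures of the saddle point and of the minima on both sides as B3LYP-D3(BJ)/def2-SVP gave them, the barrier in electronic energy above the separated molecules in the gas phase is 14.1 kcal/mol at B3LYP-D3(BJ)/def2-SVP, 24.2 kcal/mol at B3LYP/def2-SVP, 12.3 kcal/mol at PBE0-D3(BJ)/def2-SVP, 18.1 kcal/mol at ωB97X-D/def2-SVP and 20.8 kcal/mol at ωB97X-D/def2-TZVP.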